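Start at the reactant end of the path, where every bond still stands as drawn in the ketone: `COc1cccc([C:9]2=[C:2](C(F)(F)F)[CH2:1][C:7](=[O:3])[CH2:8]2)c1>>COc1cccc([C:9]([C:2](C(F)(F)F)=[CH2:1])=[CH2:8])c1.[C-:7]#[O+:3]`. The step drawn here, read from left to right, is a cheletropic loss of carbon monoxide from a cyclic ketone to a diene.

The ketone `COc1cccc([C:9]2=[C:2](C(F)(F)F)[CH2:1][C:7](=[O:3])[CH2:8]2)c1` is one molecule built around one five-membered ring, and the ring atoms run C7, C1, C2, C9, C8 and back to C7. C7 is the carbonyl carbon, with O3 double-bonded to it. It has C1 on one side and C8 on the other, and each of these two is a methylene carbon with two hydrogens and no other group. Across the ring from C7 lies the ring's one carbon-carbon double bond, C2-C9.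

The two ends of that double bond carry different groups. C2 bears a trifluoromethyl group. C9 bears a benzene ring, and that benzene ring has a methoxy group meta to its link with C9. The ketone is therefore unsymmetrical: C1 is the methylene carbon next to the carbon with the trifluoromethyl group, and C8 is the methylene carbon next to the carbon with the benzene ring. C7 itself carries only O3, C1 and C8.

Now the bonds. Two bonds break, C1-C7 and C8-C7, and both of them sit on the carbonyl carbon. C7 and O3 leave as one unit, carbon monoxide, `[C-:7]#[O+:3]`, and C7-O3 rises from a double to a triple bond. Nothing forms between atoms that were apart in the ketone. The remaining changes are changes of order within the carbon chain that stays behind: C1-C2 rises to a double bond, C9-C8 rises to a double bond, and C2-C9 drops to a single bond.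

What stays behind is the diene `[CH2:8]=[C:9]([C:2](=[CH2:1])C(F)(F)F)c1cccc(OC)c1`, an open chain of four carbons. C1 and C8 are now its two methylene ends, and C2 and C9 are its two inner carbons. The trifluoromethyl group is still on C2 and the benzene ring is still on C9, on neighbouring carbons, just as they were in the ketone. One molecule has become two.

Counted from the minimum at the reactant end of the path, the energies are electronic, at B3LYP-D3(BJ)/def2-SVP in the gas phase; how far a bond has come is measured by the share made of its change in Wiberg bond order from end to end of the path. 55.8 kcal/mol is the barrier, +30.9 kcal/mol the reaction energy. The saddle point has C1-C7 at 2.13 Å (bond order 0.40) and C8-C7 at 2.12 Å (bond order 0.40). At the saddle point the two breaking bonds have come 59% of their way on the mean; its class, 333 steps computed alike, has a median of 58%, with eight of ten from 56% to 60%: this step lies at the upper edge of that span, within a point of its end. Of these steps the half with a reaction energy of +28.4 kcal/mol or under has its saddle points at a median of 57%, the other half at 58%: within a point of each other: in this class the two halves do not part; this step is of the more uphill half. Three classes, computed alike and ordered by their median reaction energies, each with that median and, behind it, the median of how far the bonds have come at its saddle points: 120 steps of the kind a 1,3-dipolar cycloaddition of an azomethine imine to an alkene: -37.5 kcal/mol, 31%; 251 steps of the kind a [2+2] cycloaddition of two ketenes to a 4-alkylidene beta-lactone (the diketene type): -30.8 kcal/mol, 33%; this step's own class, 333 steps: +28.4 kcal/mol, 58%. Eight of ten or more of the steps of this step's class keep within 2 points of its median; allow for as much on a next step of the class. This step's reaction energy is better taken from ωB97M-V/def2-TZVP, which on the same geometries gives +25.4 kcal/mol. At ωB97M-V/def2-TZVP the median reaction energy for this step's class would be about +24 kcal/mol in place of +28.4 kcal/mol.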